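Let us begin with what we can read off the board, and take the difluoromethyl member as our drawing: `CC[N+:9](=[CH2:6])[O-:4].C[C:5]#[C:2]C(F)F>>CC[N:9]1[CH2:6][C:5](C)=[C:2](C(F)F)[O:4]1`. On the left stands the nitrone `[CH2:6]=[N+:9]([O-:4])CC`, the same in all four members. Its carbon C6 is a bare methylene end, its nitrogen N9 carries an ethyl group and a formal plus charge, and its oxygen O4 carries a formal minus charge. On the right stands the alkyne. C5 bears a methyl group in every member, and only the group on C2 changes.

Now what the drawing asks of these atoms. Two bonds form in the same step: C6-C5 and O4-C2. C6-N9 drops to a single bond, and the triple bond C5-C2 is drawn as a double bond in the product `CCN1CC(C)=C(C(F)F)O1`. At the transition state the reacting atoms form a ring of five atoms, and that shape is shared by all four members.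

So the whole question sits on C2, the carbon that receives the oxygen. Let us write the four alkynes next to each other and sort them by the atom that touches C2. Two of them put a ring straight onto C2. The oxazol-2-yl member `C[C:5]#[C:2]c1ncco1` attaches through a ring carbon that is bonded to both the ring nitrogen and the ring oxygen. The 2-furyl member `C[C:5]#[C:2]c1ccco1` attaches through a ring carbon that is bonded to the ring oxygen. The other two put a saturated carbon onto C2. In the difluoromethyl member `CC#CC(F)F` that carbon carries the two fluorines itself. In the cyanomethyl member `CC#CCC#N` that carbon is a methylene, and the cyano group stands on the far side of it.

What might we make of this before any energy is on the board? The forecaster reasoned that a ring conjugated with the triple bond would lower the empty orbital of the alkyne. It expected that both ring members would react more easily than the two with saturated groups. The forecaster judged that the oxazole ring would be more electron-poor than the furan ring. The oxazol-2-yl member should then have the lowest barrier of all, with the 2-furyl member second. The forecaster thought that two fluorines next to C2 would make the alkyne a better acceptor than a cyano group, which it mistakenly placed one methylene further away: the fluorines and the cyano group alike sit on the carbon bonded to C2. The forecaster reasoned that the cyanomethyl member would stand closest to a plain dialkylalkyne and would have the highest barrier.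

Before we write any energy, we fix our terms: the level is ωB97M-V/def2-TZVP//B3LYP-D3(BJ)/def2-SVP in the gas phase, the energies are given in electronic energy and a barrier is counted from the complex of the two partners, unless something else is named.

Now the barriers. The blind forecast that the barriers would rise in the order the oxazol-2-yl member, the 2-furyl member, the difluoromethyl member and the cyanomethyl member does not hold: in rising order of the barrier in electronic energy above the complex of the two partners at ωB97M-V/def2-TZVP//B3LYP-D3(BJ)/def2-SVP in the gas phase: the difluoromethyl member, 18.0 kcal/mol; the 2-furyl member, 19.1 kcal/mol, and the oxazol-2-yl member, 19.1 kcal/mol, and the cyanomethyl member, 19.6 kcal/mol, about the same. All four sit inside a range of 1.6 kcal/mol between the lowest and the highest value of the barrier in electronic energy above the complex of the two partners at ωB97M-V/def2-TZVP//B3LYP-D3(BJ)/def2-SVP in the gas phase in the series.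

Which quantity do we set beside the barrier? Let us try the reaction energy, member by member. The difluoromethyl member comes with a reaction energy for the difluoromethyl member of -43.2 kcal/mol in electronic energy between the minima at the two ends of the path at ωB97M-V/def2-TZVP//B3LYP-D3(BJ)/def2-SVP in the gas phase. For the oxazol-2-yl member we write a reaction energy for the oxazol-2-yl member of -44.4 kcal/mol in electronic energy between the minima at the two ends of the path at ωB97M-V/def2-TZVP//B3LYP-D3(BJ)/def2-SVP in the gas phase. The cyanomethyl member has a reaction energy for the cyanomethyl member of -43.7 kcal/mol in electronic energy between the minima at the two ends of the path at ωB97M-V/def2-TZVP//B3LYP-D3(BJ)/def2-SVP in the gas phase. Beside it goes a reaction energy for the 2-furyl member of -43.7 kcal/mol in electronic energy between the minima at the two ends of the path at ωB97M-V/def2-TZVP//B3LYP-D3(BJ)/def2-SVP in the gas phase.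

Next we look inside the transition state, and for that we need one more term: by bond order is meant the Wiberg bond order in the IAO basis, at B3LYP-D3(BJ)/def2-SVP. The transition state is early in all four members. On average the two forming bonds stand at 32% of their change in bond order at the transition state of the difluoromethyl member, and on average the two forming bonds stand at 32% of their change in bond order at the transition state of the oxazol-2-yl member. On average the two forming bonds stand at 33% of their change in bond order at the transition state of the cyanomethyl member, and on average the two forming bonds stand at 31% of their change in bond order at the transition state of the 2-furyl member.

Let us now take the two new bonds one at a time. For the carbon-carbon bond, in rising order of the length of C6-C5 at the transition state: the oxazol-2-yl member, 2.06 Å, and the 2-furyl member, 2.09 Å, about the same; the difluoromethyl member, 2.17 Å, and the cyanomethyl member, 2.18 Å, about the same. For the carbon-oxygen bond, in rising order of the length of O4-C2 at the transition state: the cyanomethyl member, 2.09 Å, and the difluoromethyl member, 2.10 Å, about the same; the oxazol-2-yl member, 2.28 Å, and the 2-furyl member, 2.29 Å, about the same.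

How evenly do the two bonds change? In the calculation, in rising order of the synchronicity at the transition state: the oxazol-2-yl member, 0.72, and the 2-furyl member, 0.74, about the same; the difluoromethyl member, 0.90, and the cyanomethyl member, 0.92, about the same.

We add a line of its own for the oxazol-2-yl member: C6-C5 is further along than O4-C2 at the transition state of the oxazol-2-yl member. The 2-furyl member gets its own line too: C6-C5 is further along than O4-C2 at the transition state of the 2-furyl member.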